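Student: How do I think through this step, where a tert-butyl radical meets the substrate?

Tutor: Begin with the drawing: `S(=O)(C[C:6](=[CH2:3])c1ccccc1)(N1CCN(C)CC1)=O.C[C:1](C)C>>c1c([C:6](CS(N2CCN(CC2)C)(=O)=O)[CH2:3][C:1](C)(C)C)cccc1`. On C6 sit a phenyl ring and a methylene group, and that methylene group carries the sulfonyl group. The sulfur of the sulfonyl group is joined to one nitrogen of a six-membered ring with two nitrogens, and the other nitrogen bears a methyl group. C3 is a bare methylene end, with two hydrogens and nothing else beside its partner C6. C1 is the radical centre of the tert-butyl radical and carries three methyl groups.

The drawing shows an attack of a carbon radical on the methylene carbon of a vinyl arene.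

Now compare the two sides. One bond forms, C3-C1. C3-C6 becomes single, and the product as drawn has its radical centre on C6, the carbon bearing the phenyl ring.

That leaves open questions. How far apart are C3 and C1 in the transition state? How long is C3-C6 there? How high does the barrier lie, and where does the step finish?

Take the distances. The computed structure has a C3-C1 separation of 2.35 Å at the transition state, against C3-C1 at 1.55 Å at the end of the path. Now set the three pictures of the other bond side by side: C3-C6 at 1.33 Å at the reactant end of the path, C3-C6 at 1.36 Å at the transition state and C3-C6 at 1.50 Å at the end of the path.

Energies need a convention: energies are gas-phase free energy (Grimme's treatment of low modes, 1 atm and 298 K), measured from the complex of both partners. Both energies and geometries were obtained with a neural network potential named OrbMol v2.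

How high, then? The computation gives a 5.1 kcal/mol barrier. A single arrangement and conformer of the partners was followed, and a lower one is not ruled out.

And the balance of the whole step? Computed, it comes to a -25.4 kcal/mol reaction energy from the first minimum to the last. The potential imitates ωB97M-V/def2-TZVPD.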